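Before any energy is trusted, what does the drawing itself commit us to? In `[O-:9]/[S+:7]=[CH:1]/c1ccc(Cl)cc1` the reacting chain runs C1, S7, O9. C1 carries a hydrogen and an aryl ring that bears a chlorine of its own. S7 has the formal positive charge and O9 the formal negative charge. In `[CH:2]#[C:5]Cl` the two carbons of the triple bond differ: C5 bears the chlorine and C2 bears a hydrogen.

What has to be known next is which end meets which. The chain has two ends, C1 and O9, and the triple bond has two ends, C5 and C2. That leaves two pairings and no third. On the substituted carbon at carbon path, C1-C5 forms and O9-C2 forms, giving `Cl[C:5]1=[CH:2][O:9][S:7][C@@H:1]1c1ccc(Cl)cc1`. On the substituted carbon at oxygen path, C1-C2 forms and O9-C5 forms, giving `Cl[C:5]1=[CH:2][C@@H:1](c2ccc(Cl)cc2)[S:7][O:9]1`. Each product is a five-membered ring that holds S7 and O9 as neighbours. The two products differ in one place: C5 with its chlorine is bonded to C1 in one and to O9 in the other. Each path passes through a transition state in which the reacting atoms form a ring of five atoms.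

Can the drawings alone choose between these two pairings? The forecaster reasoned that joining C1 to C5 would put aryl and chlorine on adjacent ring atoms. Joining C1 to C2 should avoid that contact. The forecaster argued that O9 would then bond to C5, and it thought C5 the more electrophilic carbon toward a hard nucleophile. The forecaster reasoned that C5 would end up carrying both chlorine and oxygen, a combination that should stabilize that carbon. The forecaster expected that the substituted carbon at oxygen path would have the lower barrier.

Now the energies: unless something else is named, an energy here is an electronic energy at ωB97M-V/def2-TZVP on geometries from B3LYP-D3(BJ)/def2-SVP in the gas phase, and a barrier is counted from the separated molecules. The blind forecast that the substituted carbon at oxygen path would have the lower barrier does not hold: the barrier in electronic energy above the separated molecules at ωB97M-V/def2-TZVP//B3LYP-D3(BJ)/def2-SVP in the gas phase on the substituted carbon at carbon path, 19.7 kcal/mol, and that on the substituted carbon at oxygen path, 19.4 kcal/mol, are about the same.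

How wide is that gap, exactly? In the calculation, the barrier in electronic energy above the separated molecules at ωB97M-V/def2-TZVP//B3LYP-D3(BJ)/def2-SVP in the gas phase of the substituted carbon at oxygen path and that of the substituted carbon at carbon path lie 0.3 kcal/mol apart, which counts as about the same. On the choice between the two pairings, the substituted carbon at oxygen path and the substituted carbon at carbon path lie too close to name a winner.

The next question is geometry: what do the two saddle points look like? Two measures are needed, a distance and a bond order, and bond orders are Wiberg bond orders in the IAO basis, at B3LYP-D3(BJ)/def2-SVP. The optimised saddle point of the first pairing has lengths of 2.29 Å for C1-C5 and 2.10 Å for O9-C2 at the transition state of the substituted carbon at carbon path. Distances leave open how much of each new bond exists. Here C1-C5 has covered 29% of the way to its product bond order, and O9-C2 has covered 27% of the way to its product bond order. Do those two figures mark a real difference between the bonds? At the transition state of the substituted carbon at carbon path, C1-C5 and O9-C2 are about equally far along.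

What of the other pairing? Its optimised saddle point has lengths of 2.22 Å for C1-C2 and 2.19 Å for O9-C5 at the transition state of the substituted carbon at oxygen path. Here C1-C2 has covered 32% of the way to its product bond order, and O9-C5 has covered 24% of the way to its product bond order.

Where do these saddle points sit on their paths? The transition state is early in both paths.

Two checks remain for a reader who wants every figure on the table. What of the products themselves? The reaction energy in electronic energy between the separate, relaxed molecules of the two sides at ωB97M-V/def2-TZVP//B3LYP-D3(BJ)/def2-SVP in the gas phase on the substituted carbon at carbon path, -56.8 kcal/mol, and that on the substituted carbon at oxygen path, -57.7 kcal/mol, are about the same. One further comparison of barriers closes the account: the barrier in electronic energy above the separated molecules at B3LYP-D3(BJ)/def2-SVP in the gas phase on the substituted carbon at carbon path, 9.9 kcal/mol, is lower than that on the substituted carbon at oxygen path, 11.0 kcal/mol.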